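`[Pd+:6]<-1(<-[P:4](C)(C)C)([c:5]2cc(C(NC/C=C/c3cnc4n3cccn4)=O)[nH]c2)(<-[CH2:2]=[CH2:3]1)<-[P:1](C)(C)C`

Next to Pd6 we find P1, P4, the alkene C2-C3, held side-on, and C5, a carbon of a pyrrole ring. That ring also carries an amide, and from the amide nitrogen a chain runs through a methylene group and a second alkene to a fused pair of aromatic rings, all of it apart from Pd6. We put the step on the board: `[Pd+:6]<-1(<-[P:4](C)(C)C)([c:5]2cc(C(NC/C=C/c3cnc4n3cccn4)=O)[nH]c2)(<-[CH2:2]=[CH2:3]1)<-[P:1](C)(C)C>>[Pd+:6]<-1([CH2:2][CH2:3][c:5]21cc([nH]c2)C(NC/C=C/c1n2c(nc1)nccc2)=O)(<-[P:1](C)(C)C)<-[P:4](C)(C)C`. What happens here is the shift of an aryl carbon from cationic palladium to a bound alkene. In the starting complex Pd6 carries two trimethylphosphine ligands. Both energies and geometries were produced by a neural network potential, OrbMol v2. As drawn, C5-C3 forms, Pd6-C3 breaks, C2-C3 drops from a double to a single bond, Pd6-C2 goes from a dative to a single bond and Pd6-C5 loosens. In the end structure we trace the chain Pd6-C2, C2-C3, C3-C5, and the pyrrole ring now hangs from C3.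

The drawing leaves some matters open, and we ask them in turn. How do the ligands sit around Pd6 at each end of the step? At the start C5 stands across Pd6 from P4, at the end C2 from P1, and no rearranged form was examined. Where does the alkene lie at the start? At the start the alkene already lies in the plane of the other ligands, and the cost of turning it from an upright form is not counted. What becomes of C5 on Pd6 at the end? At the end C5 still fills a site on Pd6, and the drawing gives this looser hold as an arrow.

Now we walk through the shape at the three points, and we begin with the atoms that join. At the saddle point C5-C3 stands at 2.06 Å; it is 2.59 Å before the step and 1.51 Å after the step. Next we turn to the contacts of Pd6 with the carbons. Pd6-C5 is 2.04 Å before the step and 2.11 Å at the saddle point. Before the step Pd6-C3 is 2.38 Å, at the saddle point 2.38 Å, after the step 2.69 Å. Pd6-C2 is 2.14 Å in the transition state and 2.05 Å after the step. Inside the old alkene we read one distance. C2-C3 moves from 1.35 Å through 1.41 Å in the transition structure to 1.52 Å. The phosphorus atoms come last on our list. At the saddle point Pd6-P4 is 2.33 Å; it is 2.41 Å before the step and 2.24 Å after the step, and Pd6-P1 comes to 2.34 Å in the transition state, against 2.30 Å before the step and 2.41 Å after the step.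

We turn to the energies. OrbMol v2 imitates ωB97M-V/def2-TZVPD; a small network trained at this level on like steps corrected its electronic energies. What charge sits on the whole complex? The whole is a singly charged cation, taken without a counterion. Barriers count from the first minimum, as gas-phase electronic energy. We read off a saddle point 4.0 kcal/mol above the start. A single starting conformer stands behind the barrier. The second minimum sits 24.7 kcal/mol below the first. We also write down a return barrier of 28.7 kcal/mol.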